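`C[N@@+:5](c1ccccc1)([CH2:6][C:8]#[CH:1])[O-:2]>>C[N:5](c1ccccc1)[O:2][CH:1]=[C:8]=[CH2:6]`

`C[N@@+:5](CC#N)([CH2:6][C:8]#[CH:1])[O-:2]>>C[N:5](CC#N)[O:2][CH:1]=[C:8]=[CH2:6]`

The two reactions drawn here belong to one class: read from left to right, each is a [2,3] shift of propargylamine N-oxides to O-allenyl hydroxylamines.

Same in both the phenyl member and the cyanomethyl member: the reacting core. Each reactant has a positively charged nitrogen, N5, that carries a negatively charged oxygen, O2, a methyl group and a propargyl chain. In that chain C6 is a methylene bonded to N5, C8 is the inner alkyne carbon, and C1 is the terminal alkyne carbon with its hydrogen. One bond forms and one breaks, the same pair in both reactions: C1-O2 forms, joining the oxygen to the alkyne end, and C6-N5 breaks, cutting the chain off the nitrogen. Along the chain, C8-C6 rises to a double bond, and C1-C8, drawn triple in the reactant, is drawn double in the product. The one change is the third carbon substituent on N5: a phenyl ring in the phenyl member, a cyanomethyl group in the cyanomethyl member. It sits directly on N5, an atom at which a bond breaks, and is one atom away from O2 and from C6. Each product is uncharged: N5 keeps its methyl group and the varied group, and O2 links N5 to an allene whose atoms run C1, C8, C6, with C6 as the methylene end.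

The energies at both levels rest on the geometries optimised at B3LYP-D3(BJ)/def2-SVP; all barriers here are electronic energies in the gas phase; gaps of 1.0 kcal/mol or less are left uncalled; the zero of both barriers is the reactant at its lowest located minimum.

At B3LYP-D3(BJ)/def2-SVP one finds a barrier of 12.6 kcal/mol for the phenyl member and of 13.8 kcal/mol for the cyanomethyl member; the phenyl member's is the lower by 1.2 kcal/mol.

At ωB97M-V/def2-TZVP, the phenyl member has a barrier of 22.6 kcal/mol and the cyanomethyl member one of 22.5 kcal/mol, a gap of 0.1 kcal/mol: too close to call.

Set against B3LYP-D3(BJ)/def2-SVP, ωB97M-V/def2-TZVP moves the phenyl member's barrier by +10.0 kcal/mol and the cyanomethyl member's by +8.7 kcal/mol; the gap, the cyanomethyl member's barrier less the phenyl member's, goes from +1.2 kcal/mol to -0.1 kcal/mol: a move of 1.3 kcal/mol.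

Across 46 counted pairs of 36 reactions in this class, the sizes of the moves have these medians: 9.9 kcal/mol for a barrier, 0.4 kcal/mol for a gap; for eight of ten gaps the move is 0.8 kcal/mol or less; of the 18 pairs with a called gap at B3LYP-D3(BJ)/def2-SVP the order is the same at ωB97M-V/def2-TZVP for 15, the other way round for none and too close to call for 3; this pair is among those counted.

If a further pair of this class is in question, carry the gap over from B3LYP-D3(BJ)/def2-SVP to ωB97M-V/def2-TZVP unchanged and allow 0.8 kcal/mol, which covers eight cases of ten; the barriers themselves move at least twice as far: 9.9 kcal/mol in the median against 0.4 kcal/mol; what is counted is what the change of level does to a pair's gap, not the error of either level.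

This pair's own move of the gap, 1.3 kcal/mol, lies beyond the 0.8 kcal/mol that covers eight cases of ten; the order of the two is called at B3LYP-D3(BJ)/def2-SVP and too close to call at ωB97M-V/def2-TZVP.

How often such an estimate holds was counted on some computed cases of the class; for further cases it may hold less often.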